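The job in `N#Cc1ccc([Se@@:2]([CH2:1][CH3:3])=[O:6])cc1>>[CH2:3]=[CH2:1].N#Cc1ccc([Se:2][OH:6])cc1` is to make H3-O6 and to break H3-C3 and C1-Se2. The step drawn here, read from left to right, is a selenoxide syn elimination.

On the left, Se2 carries three groups: the oxygen O6, the aryl ring with its cyano group, and a two-carbon chain attached through C1. H3 is one of the hydrogens on C3, the outer carbon of that chain. On the right, the chain has left selenium as a separate molecule, and C3-C1 rises to a double bond. Both carbons of the chain end up in one small molecule, with C1 and C3 joined to each other and to no heavier atom. Se2 stays on the aryl ring and keeps O6, Se2-O6 drops to a single bond, and the former H3 now sits on O6. The cyano group and the aryl ring are drawn alike on both sides. No new ring and no new carbon-carbon bond appears in either product. So the labels that matter are Se2, O6, C1, C3 and H3: O6 takes H3 off C3, the neighbour of C1, and C1 comes away from Se2.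

Now for the numbers, and the ground rules behind them: the level is B3LYP-D3(BJ)/def2-SVP in the gas phase, the energies are given in electronic energy and a barrier is counted from the minimum at the reactant end of the path, unless something else is named. By bond order is meant the Wiberg bond order in the IAO basis. The path runs in one stage. The atoms to watch along it are H3, O6, C3, C1 and Se2. In the calculation, at 27% of the stretch of the path in which the bonds change, the electronic energy at B3LYP-D3(BJ)/def2-SVP in the gas phase is 11.5 kcal/mol above the minimum at the reactant end of the path, with H3-O6 at 1.75 Å (bond order 0.11), H3-C3 at 1.13 Å (0.82), C1-Se2 at 2.35 Å (0.67).

Where does the transition state lie in that stretch? The transition state lies at 51% of the stretch of the path in which the bonds change. How high is the barrier to this step? The calculation gives a barrier that comes to 18.5 kcal/mol in electronic energy above the minimum at the reactant end of the path at B3LYP-D3(BJ)/def2-SVP in the gas phase. Beside it stands a barrier that comes to 26.2 kcal/mol in electronic energy above the minimum at the reactant end of the path at ωB97M-V/def2-TZVP//B3LYP-D3(BJ)/def2-SVP in the gas phase.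

How far along are H3-O6, H3-C3 and C1-Se2 at the transition state? H3-O6, H3-C3 and C1-Se2 are about equally far along at the transition state. And what does the bond order say across the three of them? The three forming and breaking bonds have made 47% of their change in bond order at the transition state, on average: by that measure (under 40% early, over 60% late) it is central; where it lies on the way, in per cent of the stretch, is another measure.

Do H3-C3 and H3-O6 change together, or one after the other? Along the path H3-C3 and H3-O6 change together. At what point of the stretch has each of these two made half of its change? H3-C3 has made half of its change by 51% of the stretch of the path in which the bonds change, and H3-O6 has made half of its change by 52% of that stretch.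

Beyond the transition state, the atoms to read again are H3, O6, C3 and C1. Here, at 99% of the stretch of the path in which the bonds change, the electronic energy at B3LYP-D3(BJ)/def2-SVP in the gas phase is 1.5 kcal/mol above the minimum at the reactant end of the path, with H3-O6 at 0.99 Å (bond order 0.79), H3-C3 at 1.93 Å (0.07), C1-Se2 at 2.87 Å (0.08). From the point at 99% of that stretch the energy has 4.4 kcal/mol yet to fall to the minimum at the product end of the path. The step comes out with a reaction energy of -2.9 kcal/mol in electronic energy between the minima at the two ends of the path at B3LYP-D3(BJ)/def2-SVP in the gas phase.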